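Which bonds change in the step `COC[C@@]1(C(=O)OC)C[C@@H:7]2[N:8]=[N:4][C@@:1]1(C)[N:5]=[N:6]2>>COC[C@@]1(C(=O)OC)C[CH:7]=[N:8][N:4]=[C:1]1C.[N:6]#[N:5]`, and how high is its barrier in each setting of the calculation?

Two bonds have to break, C1-N5 and N6-C7, and no bond has to form between atoms that were apart. Both belong to one bridge of the reactant, so it helps to read the skeleton. The reactant is a bicycle with C1 and C7 as bridgehead carbons. Three bridges of two atoms each join them: N5 and N6; N4 and N8; and a carbon pair made of the methylene group on C7 and the quaternary carbon on C1. Any two of these bridges close a ring of six atoms with the bridgeheads. C1 also bears a methyl group and C7 a hydrogen, while the quaternary carbon bears a methoxymethyl group and a methyl ester group.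

Now count the neighbours of each atom. With C1-N5 and N6-C7 broken, N5 and N6 have each other as sole neighbours, so this pair leaves as a nitrogen molecule, and N5-N6, a double bond as drawn, is a triple bond in that product. C1 keeps three neighbours: the methyl group, the quaternary carbon and N4. C1-N4 rises to a double bond. C7 also keeps three neighbours: the hydrogen, the methylene group and N8. C7-N8 rises to a double bond. N8-N4 drops to a single bond, so the two new carbon-nitrogen double bonds flank it. What stays behind is a single ring of six atoms: C1, N4, N8, C7, the methylene carbon and the quaternary carbon, which still carries its methoxymethyl and ester groups.

Energies are electronic, at B3LYP-D3(BJ)/def2-SVP; the barrier is counted from the minimum at the reactant end of the path; each number in a solvent rests on single points at the gas-phase geometries and is set against the gas phase; 0.5 kcal/mol or less counts as about the same. The calculation gives this loss of the N5 and N6 bridge a barrier of 9.8 kcal/mol in the gas phase. For acetonitrile, the conductor-like model lowers the barrier by 0.1 kcal/mol; SMD raises it by 0.3 kcal/mol: both count as about the same as in the gas phase. For toluene, the conductor-like model leaves the barrier unchanged to the tenth of a kcal/mol; SMD raises it by 0.2 kcal/mol: both count as about the same as in the gas phase. Between the two solvents in the conductor-like model the barrier differs by 0.1 kcal/mol, which counts as about the same. Charges are IAO charges. The labelled atoms are the bridgehead carbons C1 and C7 and the four nitrogens N4, N5, N6 and N8 as drawn: at them C1-N5 and N6-C7 break, C1-N4 and C7-N8 rise to double bonds, N8-N4 drops to a single bond, and N5-N6 becomes a triple bond. The labelled atoms bear about as much charge, whatever its sign, at the transition state as at the reactant end of the path. Take 100 steps computed alike whose labelled atoms bear about as much charge, signs aside, at the transition state: acetonitrile in the conductor-like model lowers the barrier in 47 of them, leaves it about the same in 35 and raises it in 18; this step is among the 35 with about the same barrier; in SMD acetonitrile leaves this step's barrier about the same.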